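Bonds to make and break in `CO[C:9](=O)[C@:1]1(C)[CH:6]=[CH:3][CH:5]=[C:2]1C(F)F>>CO[C:9](=O)[C@:2]1(C(F)F)[C:1](C)=[CH:6][CH:3]=[CH:5]1`: C9-C2 forms, C9-C1 breaks. The step drawn here, read from left to right, is a [1,5]-sigmatropic shift of an acyl group around a cyclopentadiene ring. The reactant is a five-membered carbon ring with its atoms in the sequence C1, C6, C3, C5, C2, closing back onto C1. C3-C6 and C2-C5 are the ring double bonds as drawn; C5-C3 and C1-C6 are ring single bonds. C1 is the one ring carbon with four single bonds: it carries a methyl group, the ester carbon C9 and its two ring neighbours, C6 and C2, and it is the stereocentre as drawn. C9 is the carbonyl carbon of a methyl ester, with its double-bonded oxygen and its methoxy oxygen. C2, next to C1 in the ring, carries the difluoromethyl group and has no hydrogen. C6, C3 and C5 each carry one hydrogen.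

C9 is bonded to C1 on the left of the arrow and to C2 on the right, and the methyl ester around it is drawn the same on both sides. Four ring bonds change order as well. C1-C6 rises to a double bond, and C5-C3 rises to a double bond. C2-C5 drops to a single bond, and C3-C6 drops to a single bond. The ring connection between C1 and C2 is drawn single on both sides, the methyl group stays on C1 and the difluoromethyl group stays on C2. In the product, C2 is the ring carbon with four single bonds and the stereocentre, bearing the ester and the difluoromethyl group, and C1 bears the methyl group on a ring double bond.

In this class one molecule passes through the saddle point; level, geometries and harmonic frequencies: B3LYP-D3(BJ)/def2-SVP; an ideal gas, 298.15 K, 1 atm; barriers count from the reactant at its lowest located minimum. The Gibbs free energy of activation is the electronic barrier plus the changes in zero-point energy and thermal enthalpy, plus the entropy term, which is minus the temperature times the change in entropy. 29.5 kcal/mol in electronic energy, 28.9 kcal/mol in free energy: a correction of -0.6 kcal/mol. 145 reactions counted for the class: a median correction of -0.6 kcal/mol, four in five between -1.4 kcal/mol and +0.1 kcal/mol; here it lies inside that range. For a further reaction of the class: its electronic barrier less 0.6 kcal/mol, margin 0.8 kcal/mol: enough in at least four of five counted reactions. 29.5 kcal/mol less 0.6 kcal/mol leaves 28.9 kcal/mol; computed: 28.9 kcal/mol; the gap, 0.0 kcal/mol, lies inside the margin.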